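Notes to self on this one, starting with what hangs on the reacting atoms. The reactant is `CC(C)C[CH2:5][C:9](=O)[CH:2]=[N+:6]=[N-:3]`, a ketone whose carbonyl carbon, C9, has two carbon neighbours. On one side stands C5, a methylene carbon and the attachment point of an isopentyl group. Beyond C5 the chain runs through a second methylene to a methine carbon that carries two methyl groups. None of those carbons beyond C5 is a reacting atom. On the other side of C9 stands C2, which bears one hydrogen and the diazo group. So the substituents on C2, as drawn, are that hydrogen, the carbonyl carbon and a nitrogen. The diazo group is a chain of two nitrogens: N6 is bonded to C2 and has the formal positive charge, and N3 is the terminal atom and has the formal negative charge.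

The whole change, atom by atom, is `CC(C)C[CH2:5][C:9](=O)[CH:2]=[N+:6]=[N-:3]>>CC(C)C[CH2:5][CH:2]=[C:9]=O.[N:6]#[N:3]`. C5-C9 breaks and C5-C2 forms, so the isopentyl group moves from C9 to C2. In the same step C2-N6 breaks, and N6 and N3 go off as the nitrogen molecule `[N:6]#[N:3]`, with N6-N3 drawn as a double bond in the reactant and as a triple bond here. C9-C2 rises to a double bond. The organic product is the ketene `CC(C)C[CH2:5][CH:2]=[C:9]=O`, and both products are drawn without formal charges. In it, C9 is bonded to its original oxygen and to C2. C2 keeps its hydrogen and now holds C5, with the isopentyl chain itself unchanged from end to end.

This reaction's class has a card, which rests on 56 reactions of our own computing; each is, as drawn, a Wolff rearrangement, and has a path that joins its two ends; all of them start from a diazoketone in which a primary carbon shifts (Wolff). Energies are electronic energies at ωB97M-V/def2-TZVP//B3LYP-D3(BJ)/def2-SVP in the gas phase; a barrier counts from the minimum at the reactant end of the path. Eight of ten barriers of the card lie between 33.0 kcal/mol and 36.1 kcal/mol; the median is 34.0 kcal/mol. The card's test on itself: each member is left out in turn and given the median of the others; the mean absolute error is 1.0 kcal/mol, and 88% of the estimates lie within two kcal/mol. For this reaction the estimate, the median of the other members, is 34.0 kcal/mol. The calculation gives a barrier of 34.2 kcal/mol. Against the card's middle eight tenths this barrier lies inside the span. The estimate came out 0.2 kcal/mol too low, a miss smaller than the card's mean error of 1.0 kcal/mol. At the saddle point, C5-C2: between 2.20 Å and 2.24 Å in eight of ten of the card's reactions, 2.22 Å by the card's estimate, 2.23 Å in the calculation; C5-C9: between 1.59 Å and 1.64 Å in eight of ten of the card's reactions, 1.60 Å by the card's estimate, 1.60 Å in the calculation; C2-N6: between 2.11 Å and 2.23 Å in eight of ten of the card's reactions, 2.19 Å by the card's estimate, 2.11 Å in the calculation. By how far its bonds have changed, this is an early transition state.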